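Consider the reactant end of the path, where every bond stands as drawn in `CCC[C@@H:3]([SiH3:5])[C:9](C)=[O:4]`. C3 carries a hydrogen, a propyl chain, the silyl group through Si5, and the carbonyl carbon C9; C9 in turn carries a methyl group and is doubly bonded to O4. C3 is thus a stereocentre, and O4 stands two bonds away from C3, through C9. The step under review connects this ketone with `CCC/[CH:3]=[C:9](\C)[O:4][SiH3:5]`, in which Si5 is bonded to O4 and C3 is doubly bonded to C9.

The step drawn here, read from left to right, is a 1,3-shift of a silyl group from carbon to oxygen.

Read from the drawings, Si5-O4 forms and Si5-C3 breaks; C3-C9 rises to a double bond and C9-O4 drops to a single bond. The labels mark no change in the propyl chain or the methyl group, and these two groups play no part in the discussion below. The drawings alone leave open what lies between the two structures: how high the barrier stands and where the transition state lies. These matters are taken up along the path, from the reactant end to the product end, and two conventions apply to all that comes.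

In what follows, by bond order is meant the Wiberg bond order in the IAO basis. Likewise, energies are given in electronic energy at B3LYP-D3(BJ)/def2-SVP in the gas phase, unless something else is named, and a barrier is counted from the minimum at the reactant end of the path.

The atom to follow is Si5, with its distances to O4 and C3: at 3% of the stretch of the path in which the bonds change the electronic energy at B3LYP-D3(BJ)/def2-SVP in the gas phase is 5.6 kcal/mol above the minimum at the reactant end of the path, with Si5-O4 at 2.52 Å (bond order 0.08), Si5-C3 at 1.95 Å (0.84).

Where does the transition state lie? The transition state lies at 58% of the stretch of the path in which the bonds change.

How high does it stand? The calculation finds a barrier of 28.0 kcal/mol in electronic energy above the minimum at the reactant end of the path at B3LYP-D3(BJ)/def2-SVP in the gas phase. Beside that figure stands a barrier of 24.3 kcal/mol in electronic energy above the minimum at the reactant end of the path at ωB97M-V/def2-TZVP//B3LYP-D3(BJ)/def2-SVP in the gas phase.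

How far have the forming and breaking bonds come at that point? The two forming and breaking bonds have made 55% of their change in bond order at the transition state, on average: by that measure (under 40% early, over 60% late) it is central; where it lies on the way, in per cent of the stretch, is another measure. The path runs in one stage.

Si5 remains the atom to follow, with Si5-O4 and Si5-C3 the bonds to read: at 75% of the stretch of the path in which the bonds change the electronic energy at B3LYP-D3(BJ)/def2-SVP in the gas phase is 21.7 kcal/mol above the minimum at the reactant end of the path, with Si5-O4 at 1.80 Å (bond order 0.64), Si5-C3 at 2.42 Å (0.16).

The point at 75% of that stretch is not the path's end: its energy stands 30.1 kcal/mol above the minimum at the product end of the path. For the step as a whole, the calculation arrives at a reaction energy in electronic energy between the minima at the two ends of the path at B3LYP-D3(BJ)/def2-SVP in the gas phase that comes to -8.4 kcal/mol.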